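Which bonds have to be made and broken in `C[Si](C)(C)[CH:1]=[N+:7]=[N-:3].C[C:4]#[C:9]Br>>C[Si](C)(C)[C@H:1]1[N:7]=[N:3][C:9](Br)=[C:4]1C`?

The step drawn here, read from left to right, is a 1,3-dipolar cycloaddition of a diazo compound to an alkyne.

Two bonds form, C1-C4 and N3-C9, and no bond breaks outright. C1-N7 drops to a single bond. C4-C9 drops from a triple bond to a double bond. N7-N3 is drawn as a double bond on both sides of the arrow.

What are the two molecules? The diazo compound is trimethylsilyldiazomethane, a chain of C1, N7 and N3 joined by two double bonds. N7 carries the formal positive charge and N3 the formal negative charge. The alkyne has C4 and C9 as its two triple-bonded carbons.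

What sits at the reacting atoms? C1 bears one hydrogen and the trimethylsilyl group, attached through silicon. C4 bears a methyl group and C9 a bromine atom. N3 stands at the open end of the diazo chain and bears no substituent.

Which end meets which? C1, the carbon end of the diazo chain, bonds to C4, the carbon with the methyl group. N3, the nitrogen end, bonds to C9, the carbon with the bromine atom.

What is new in the product? A five-membered ring of C1, N7, N3, C9 and C4 is closed by the two new bonds, and the formal charges on N7 and N3 are gone. C1 is now a saturated ring carbon and a stereocentre as drawn, and C9 now bears a ring nitrogen beside its bromine atom.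

Geometries from B3LYP-D3(BJ)/def2-SVP; on them electronic energies in the gas phase, barriers from the separated molecules.

The barrier of this step: 25.1 kcal/mol at B3LYP/def2-SVP; 15.7 kcal/mol at B3LYP-D3(BJ)/def2-SVP; the move, -9.4 kcal/mol.

Of its class 226 steps are computed alike: for them that move has a median of -7.9 kcal/mol, and eight of ten lie between -9.7 kcal/mol and -6.2 kcal/mol: this step lies inside that span.

What to allow for on a next step of this class computed alike: 1.8 kcal/mol around the barrier at B3LYP/def2-SVP with the class's median added, as in eight of ten or more of these steps.

This step's own sum, 17.2 kcal/mol, misses its barrier at B3LYP-D3(BJ)/def2-SVP by 1.5 kcal/mol: within the allowance.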